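Look at the board with me: `O=[CH:6][O:4]C[C:2]#[CH:8]>>O=[CH:6]/[CH:8]=[C:2]1/C[O:4]1`.

The forecaster's first thought was that the formyl carbon C6 would migrate from O4 to C8 in a single cramped four-centre shift. What can you read off the drawing yourself? O4 carries C6 and the methylene carbon, while C2 and C8 are the two carbons of the triple bond, with C8 at the end of the chain. In the product C6 is bonded to C8 and O4 is bonded to C2, so a three-membered ring closes from O4, C2 and the methylene carbon. C6-C8 and O4-C2 form, C6-O4 breaks, and the triple bond is drawn as a double bond.

The forecaster reasoned that the bond to be broken was a strong one, reinforced by conjugation with the carbonyl. It reasoned that the alkyne would have to bend sharply for C8 to reach C6. The forecaster thought the three-membered ring of the product would be costly, so the step should run clearly uphill. It concluded that the transition state would therefore be late and would look like the product. The forecaster expected C6-C8 to be partly formed and short of a full bond. It expected C6-O4 to be stretched well beyond its normal length, because O4 would already have begun bonding to C2. It expected the cramped array, the strong bond and the costly product all to push the barrier up.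

Now to the calculation, where the reacting atoms at the saddle point form a ring of four atoms. Take the new carbon-carbon bond. The path ends with C6-C8 measuring 1.47 Å at the product end of the path, and the optimised saddle point has C6-C8 measuring 1.74 Å at the transition state. The forecast of 2.00 Å for C6-C8 came out 0.26 Å too long.

And the bond being given up? The path opens with C6-O4 measuring 1.34 Å at the reactant end of the path, and the saddle point has C6-O4 measuring 1.94 Å at the transition state. The forecast of 1.90 Å for C6-O4 came out 0.04 Å too short, which counts as a hit.

That leaves the bond that closes the ring. The product end of the path has O4-C2 measuring 1.33 Å at the product end of the path, and the saddle point has O4-C2 measuring 2.11 Å at the transition state. C6-O4 at the transition state, 1.94 Å, is shorter than O4-C2, 2.11 Å.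

Now turn from lengths to bonding. Bond orders are Wiberg bond orders in the IAO basis and charges are IAO charges, at B3LYP-D3(BJ)/def2-SVP. At the saddle point you find a C6-C8 bond order of 0.57 at the transition state, a C6-O4 bond order of 0.38 and an O4-C2 bond order of 0.24. Between the two alkyne carbons the same structure keeps a C2-C8 bond order of 2.26.

What do the charges do on the oxygen? The reactant end has O4 with a charge of -0.33 e at the reactant end of the path, and the saddle point has O4 with a charge of -0.52 e at the transition state. On its partner in the ring closure, the reactant end has C2 with a charge of -0.04 e at the reactant end of the path, and the saddle point has C2 with a charge of 0.12 e at the transition state.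

How far has each bond come? C6-C8 has covered 53% of the way to its product bond order, and C6-O4 has covered 66% of the way to its product bond order. O4-C2 has covered 20% of the way to its product bond order. At the transition state, O4-C2 is less advanced than C6-C8, and at the transition state, O4-C2 is less advanced than C6-O4. On average the three forming and breaking bonds stand at 46% of their change in bond order at the transition state, with a synchronicity of 0.71 at the transition state. The blind forecast that the transition state would be late does not hold: the transition state is central.

So what does the whole step cost? The level is M06-2X/def2-TZVP//B3LYP-D3(BJ)/def2-SVP in the gas phase and the energies are given in electronic energy, unless something else is named; a barrier is counted from the minimum at the reactant end of the path. The two ends of the path are separated by a reaction energy in electronic energy between the minima at the two ends of the path at M06-2X/def2-TZVP//B3LYP-D3(BJ)/def2-SVP in the gas phase that comes to 10.2 kcal/mol. For the climb itself, the calculation is plain: the barrier in electronic energy above the minimum at the reactant end of the path in the gas phase, always with the saddle point and the minima on both sides as optimised at B3LYP-D3(BJ)/def2-SVP, comes to 73.4 kcal/mol at B3LYP-D3(BJ)/def2-SVP, 76.6 kcal/mol at ωB97M-V/def2-TZVP and 79.7 kcal/mol at M06-2X/def2-TZVP. The blind forecast of 55.0 kcal/mol for the barrier in electronic energy above the minimum at the reactant end of the path at M06-2X/def2-TZVP//B3LYP-D3(BJ)/def2-SVP in the gas phase came out 24.7 kcal/mol too low.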